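`O=c1o[cH:4][cH:2][cH:6][c:3]1F.CC(C)(C)[C:1]#[CH:8]>>CC(C)(C)[C:1]1=[CH:8][C@@H:4]2OC(=O)[C@@:3]1(F)[CH:6]=[CH:2]2`

`O=c1o[cH:4][cH:2][cH:6][c:3]1F.COc1ccc([C:1]#[CH:8])cc1>>COc1ccc([C:1]2=[CH:8][C@H:4]3OC(=O)[C@:3]2(F)[CH:6]=[CH:2]3)cc1`

The two reactions drawn here belong to one class: read from left to right, each is a Diels-Alder reaction of a 2-pyrone with an alkyne.

The single change between the two structures is the group on C1 of the alkyne: the tert-butyl member carries a tert-butyl group there, and the 4-methoxyphenyl member carries a benzene ring with a methoxy group para to C1. This group sits directly on a reacting atom, one that gains a bond. The other alkyne carbon, C8, carries a hydrogen. The second molecule is the same pyrone in both members: a six-membered lactone ring of five carbons and one oxygen, with two carbon-carbon double bonds. Its fluorine stands on C3, next to the carbonyl carbon, and its ring oxygen is bonded to C4. The diene runs from C3 through C6 and C2 to C4. In both members two bonds form, C3-C1 and C4-C8, and no bond is drawn as breaking. C3-C6 and C2-C4 each drop to a single bond, C6-C2 rises to a double bond, and C1-C8 drops from a triple to a double bond. Each product is a bicyclic lactone with C3 and C4 as bridgeheads. Three bridges join them: C1 and C8, C6 and C2, and the carbonyl carbon with the ring oxygen. The fluorine stays on C3, and the changed group stays on C1.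

Both members' barriers are counted from the separated molecules; the geometries come from the gas phase for both media; no lower barrier is named where the two lie within 1.0 kcal/mol; electronic energy and the level B3LYP-D3(BJ)/def2-SVP apply to every barrier here. In the gas phase the calculation gives 16.1 kcal/mol for the tert-butyl member and 13.7 kcal/mol for the 4-methoxyphenyl member; the gap is 2.4 kcal/mol, and the lower barrier is the 4-methoxyphenyl member's. In a conductor-like polarizable continuum model of toluene the barrier is 16.8 kcal/mol for the tert-butyl member and 14.4 kcal/mol for the 4-methoxyphenyl member; the gap is 2.4 kcal/mol, and the lower barrier is the 4-methoxyphenyl member's. Going from the gas phase to the conductor-like model of toluene, the barrier of the tert-butyl member moves by +0.7 kcal/mol, that of the 4-methoxyphenyl member by +0.7 kcal/mol: taken as the 4-methoxyphenyl member's barrier less the tert-butyl member's, the gap is -2.4 kcal/mol before the change and after, the same to the tenth. Taking the counted pairs of the class together, 533 pairs of 315 reactions, a barrier's move has a median size of 0.7 kcal/mol, a gap's move one of 0.2 kcal/mol, and eight of ten gaps move by no more than 0.5 kcal/mol; counted over the 344 pairs whose gap is called in the gas phase: the same order in the conductor-like model of toluene in 320, the other order in none, too close to call in 24; the count takes in this pair too. With a further pair of the class in view, the gap in the conductor-like model of toluene is usually found within 0.5 kcal/mol of the gap in the gas phase; a single barrier is another matter: its median move, 0.7 kcal/mol, is at least twice the gap's, 0.2 kcal/mol; none of these numbers says how accurate the continuum model is. The gap of this pair moves by 0.0 kcal/mol, which lies within the 0.5 kcal/mol that covers eight cases of ten; the order of the two holds, with the 4-methoxyphenyl member the lower in the gas phase as in the conductor-like model of toluene.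

How often such an estimate holds was counted on some computed cases of the class; for further cases it may hold less often.

The gas-phase barriers are better taken from ωB97M-V/def2-TZVP, which on the same geometries gives 22.1 kcal/mol for the tert-butyl member and 20.7 kcal/mol for the 4-methoxyphenyl member.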